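In `C/[N:7]=[C:5](\c1ccc(F)cc1)[N:4]=[N+:6]=[N-:1]>>C[n:7]1[c:5](-c2ccc(F)cc2)[n:4][n:6][n:1]1`, N7-N1 is the bond to be made, and the drawing marks none to be broken. The step drawn here, read from left to right, is an azide-tetrazole ring closure. The reactant is an imidoyl azide. Its C5 is doubly bonded to N7 and singly bonded to N4, the nitrogen through which the azide chain of N4, N6 and N1 is attached. N7 carries a methyl group, and C5 carries a phenyl ring with a fluorine para to C5. N6 bears a positive formal charge, and the terminal nitrogen N1 bears a negative one. The new bond joins N1 to N7, the two ends of the chain N7, C5, N4, N6, N1. The product is a tetrazole, a five-membered ring of one carbon and four nitrogen atoms, and it carries no formal charges. N7 in the product has three neighbours: the methyl carbon, C5 and N1. In a Kekulé drawing of the product, N7-C5 and N4-N6 drop to single bonds and C5-N4 rises to a double bond.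

All barriers rest on electronic energies from B3LYP-D3(BJ)/def2-SVP; no structure was relaxed in a solvent model: each such model acts on the gas-phase geometries as they are; barriers are heights above the reactant at its lowest located minimum. For this step a barrier of 13.0 kcal/mol in the gas phase stands beside one of 12.4 kcal/mol in a conductor-like polarizable continuum model of acetonitrile; that makes a shift of -0.6 kcal/mol. Across the 414 steps counted in this class, the shift of the barrier has -1.2 kcal/mol as its median and -1.8 kcal/mol to -0.5 kcal/mol as the span of eight in ten; this step belongs to those counted and lies within that span. When a further step of the class is taken up, to get the barrier in the conductor-like model of acetonitrile, take 1.2 kcal/mol off the one in the gas phase, plus or minus 0.7 kcal/mol (so far does the span reach from its median); no error of a continuum model is in that margin, only the spread of the shift; the margin of this class is larger than half of its median shift (0.7 kcal/mol against 1.2 kcal/mol): in eight of ten counted steps the barrier shifts the same way, by -1.8 kcal/mol at one end and -0.5 kcal/mol at the other. With this step's own numbers the rule reads 13.0 kcal/mol less 1.2 kcal/mol, or 11.8 kcal/mol, while the conductor-like model of acetonitrile gives 12.4 kcal/mol; the two lie 0.6 kcal/mol apart, inside the margin; with nothing taken off the gap would be the same, 0.6 kcal/mol.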